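Question: for the step `c1ccc([C:6]2=[CH:8][C:9](=[O:5])[C:7](=[O:4])[O:3]2)c(C2OCCO2)c1>>c1ccc([C:6]([CH:8]=[C:9]=[O:5])=[O:3])c(C2OCCO2)c1.[C-:7]#[O+:4]`, which bonds change, in what sequence, and how high is the barrier?

Answer: C7 carries O4 as a carbonyl group and stands in the five-membered ring between O3 and C9. C9 carries O5, also as a carbonyl group, so C7-C9 joins two carbonyl carbons. C8 bears one hydrogen and links C9 to C6. C6 bears the aryl ring, whose neighbouring ring position holds the acetal ring with its two oxygens. As drawn, from left to right, this step is a loss of carbon monoxide from a furan-2,3-dione to an alpha-oxoketene. Two bonds break, O3-C7 and C7-C9, and both end at C7. O3-C6 rises to a double bond, C9-C8 rises to a double bond, O4-C7 rises to a triple bond, and C8-C6 drops to a single bond.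

The forecaster reasoned that C7-C9 should be weak, with two electron-poor carbons side by side. It expected O3-C7 to be stronger through donation from a lone pair on O3 into the C7 carbonyl. The forecaster expected C7-C9 to lengthen first and O3-C7 to let go only later. The forecaster pictured a single transition state with two stages of bond change on either side of it. The forecaster judged the reaction energy to be uphill, and it inferred a transition state midway along the path. The forecaster guessed the barrier from thermal extrusions of this type.

Unless something else is named, an energy here is an electronic energy at B3LYP-D3(BJ)/def2-SVP in the gas phase, and a barrier is counted from the minimum at the reactant end of the path. The bond orders are of Wiberg's kind, in the IAO basis. For the bonds O3-C7 and C7-C9, at 1% of the stretch of the path in which the bonds change the electronic energy at B3LYP-D3(BJ)/def2-SVP in the gas phase is 4.6 kcal/mol above the minimum at the reactant end of the path, with O3-C7 at 1.46 Å (bond order 0.89), C7-C9 at 1.62 Å (0.83).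

Where does the transition state lie? The transition state lies at 46% of the stretch of the path in which the bonds change. What do O3-C7 and C7-C9 look like there? At 46% of the stretch of the path in which the bonds change the electronic energy at B3LYP-D3(BJ)/def2-SVP in the gas phase is 26.7 kcal/mol above the minimum at the reactant end of the path, with O3-C7 at 2.05 Å (bond order 0.26), C7-C9 at 2.06 Å (0.38). The blind forecast that the transition state would be central does not hold: judged by how far the bond changes have come at the transition state, 65% on average (under 40% early, over 60% late), the transition state is late; the per cent of the stretch says where it lies on the way, which is another measure.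

Do O3-C7 and C7-C9 change together or one after the other? The blind forecast that C7-C9 would change before O3-C7 along the path does not hold: along the path O3-C7 changes before C7-C9. O3-C7 reaches half of its change at 26% of the stretch of the path in which the bonds change, and C7-C9 reaches half of its change at 42% of that stretch. O3-C7 is further along than C7-C9 at the transition state. As to the form of the path, the blind forecast that the path would run in two stages does not hold: the path runs in one stage.

How high is the barrier? The calculation gives a barrier of 27.2 kcal/mol in electronic energy above the minimum at the reactant end of the path at ωB97M-V/def2-TZVP//B3LYP-D3(BJ)/def2-SVP in the gas phase. Beside it stands a barrier of 26.7 kcal/mol in electronic energy above the minimum at the reactant end of the path at B3LYP-D3(BJ)/def2-SVP in the gas phase. The blind forecast of 33.0 kcal/mol for the barrier in electronic energy above the minimum at the reactant end of the path at B3LYP-D3(BJ)/def2-SVP in the gas phase was 6.3 kcal/mol too high.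

For O3-C7 and C7-C9 once more, at 99% of the stretch of the path in which the bonds change the electronic energy at B3LYP-D3(BJ)/def2-SVP in the gas phase is 20.9 kcal/mol above the minimum at the reactant end of the path, with O3-C7 at 2.49 Å (bond order 0.07), C7-C9 at 2.73 Å (0.04). The point at 99% of that stretch is not the path's end: its energy stands 4.9 kcal/mol above the minimum at the product end of the path. The calculation finds a reaction energy of 16.0 kcal/mol in electronic energy between the minima at the two ends of the path at B3LYP-D3(BJ)/def2-SVP in the gas phase.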